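Take the step as drawn, `CC(C)[N:3]=[N+:4]=[N-:6].C[C:7](C)=[CH:9]OC(F)(F)F>>CC(C)[N:3]1[N:4]=[N:6][C:7](C)(C)[C@@H:9]1OC(F)(F)F`, and look at what sits on the reacting atoms. N3, at one end of the azide, carries an isopropyl group, and N6 at the other end carries no group at all. On the alkene, C7 bears two methyl groups, while C9 bears one hydrogen and the trifluoromethoxy group. As drawn, from left to right, this step is a 1,3-dipolar cycloaddition of an azide to an alkene. Which bonds change? N3-C9 forms, N6-C7 forms, and a ring of five atoms closes. N3-N4 drops to a single bond. C9-C7 drops to a single bond.

What might a forecaster expect from these structures alone? The forecaster reasoned that the trifluoromethoxy group would be a feeble donor. It reasoned that the alkene would be less activated than a simple alkyl enol ether. It expected the quaternary carbon at C7 and the isopropyl group on N3 to raise the barrier somewhat. The forecaster thought that trading two pi bonds for two new sigma bonds should make the step clearly downhill. It expected the new quaternary carbon and the lost delocalization of the azide to trim that gain.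

So how high is the barrier? For this lecture, here the level is ωB97M-V/def2-TZVP//B3LYP-D3(BJ)/def2-SVP in the gas phase, energies are told in electronic energy and a barrier is measured from the separated molecules, save where something else is named. At the saddle point you face a barrier that comes to 21.6 kcal/mol above the separated molecules, in electronic energy at ωB97M-V/def2-TZVP//B3LYP-D3(BJ)/def2-SVP in the gas phase. The blind forecast of 22.0 kcal/mol for the barrier in electronic energy above the separated molecules at ωB97M-V/def2-TZVP//B3LYP-D3(BJ)/def2-SVP in the gas phase came out 0.4 kcal/mol too high, which counts as a hit.

From where do you count? Start at the other zero, and you meet a barrier that comes to 26.5 kcal/mol above the complex of the two partners, in electronic energy at ωB97M-V/def2-TZVP//B3LYP-D3(BJ)/def2-SVP in the gas phase.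

Now a second question about those two zeros: how far apart do they lie? Counted from the complex of the two partners the barrier in electronic energy at B3LYP-D3(BJ)/def2-SVP in the gas phase is 7.6 kcal/mol higher than counted from the separated molecules. The depth of the complex is no sharp number here: in a double-zeta basis close partners borrow each other's basis functions, and that lowers both the complex and the transition state by a few kcal/mol against the separated molecules.

Next, hold the structures fixed and change the method. One set of structures, the saddle point and the minima on both sides as optimised at B3LYP-D3(BJ)/def2-SVP, gives a barrier in electronic energy above the separated molecules in the gas phase of 14.7 kcal/mol at B3LYP-D3(BJ)/def2-SVP, 14.9 kcal/mol at PBE0-D3(BJ)/def2-SVP, 20.9 kcal/mol at ωB97X-D/6-311+G(d,p), 24.4 kcal/mol at ωB97X-D/def2-TZVP and 21.6 kcal/mol at ωB97M-V/def2-TZVP. Now compare pairs, always against the opening entry of that row. What does the second entry do? Set against B3LYP-D3(BJ)/def2-SVP, PBE0-D3(BJ)/def2-SVP//B3LYP-D3(BJ)/def2-SVP moves the barrier, counted from the separated molecules, by 0.2 kcal/mol: the two values count as about the same; both barriers are in electronic energy in the gas phase. And the third? Set against B3LYP-D3(BJ)/def2-SVP, ωB97X-D/6-311+G(d,p)//B3LYP-D3(BJ)/def2-SVP raises the barrier, counted from the separated molecules, by 6.2 kcal/mol; both barriers are in electronic energy in the gas phase. And the fourth? Set against B3LYP-D3(BJ)/def2-SVP, ωB97X-D/def2-TZVP//B3LYP-D3(BJ)/def2-SVP raises the barrier, counted from the separated molecules, by 9.7 kcal/mol; both barriers are in electronic energy in the gas phase.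

What happens once a continuum surrounds the molecules? Take one solvent with its two models. The barrier, counted from the separated molecules, rises by 1.2 kcal/mol on the way from the gas phase into a conductor-like polarizable continuum model of toluene, at B3LYP-D3(BJ)/def2-SVP, in electronic energy. The barrier, counted from the separated molecules, moves by 0.1 kcal/mol on the way from the gas phase into the SMD (solvation model based on density) continuum model of toluene, at B3LYP-D3(BJ)/def2-SVP, in electronic energy: the two values count as about the same. Then take the other solvent. The barrier, counted from the separated molecules, rises by 2.1 kcal/mol on the way from the gas phase into a conductor-like polarizable continuum model of acetonitrile, at B3LYP-D3(BJ)/def2-SVP, in electronic energy. The barrier, counted from the separated molecules, moves by 0.7 kcal/mol on the way from the gas phase into the SMD (solvation model based on density) continuum model of acetonitrile, at B3LYP-D3(BJ)/def2-SVP, in electronic energy: the two values count as about the same.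

Where does the step lead? The path shows a reaction energy of -24.8 kcal/mol between the minima at the two ends of the path, in electronic energy at B3LYP-D3(BJ)/def2-SVP in the gas phase. It also shows a reaction energy of -30.8 kcal/mol between the minima at the two ends of the path, in electronic energy at ωB97M-V/def2-TZVP//B3LYP-D3(BJ)/def2-SVP in the gas phase. The two sides have a reaction energy of -35.7 kcal/mol between the separate, relaxed molecules of the two sides, in electronic energy at ωB97M-V/def2-TZVP//B3LYP-D3(BJ)/def2-SVP in the gas phase. The blind forecast of -28.0 kcal/mol for the reaction energy in electronic energy between the separate, relaxed molecules of the two sides at ωB97M-V/def2-TZVP//B3LYP-D3(BJ)/def2-SVP in the gas phase came out 7.7 kcal/mol too high.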